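Bonds to make and break in `[CH2:5]=[NH+:3][CH2-:8].CCO[C:4](C)=[CH2:6]>>CCO[C@:4]1(C)[CH2:8][NH:3][CH2:5][CH2:6]1`: C5-C6 forms and C8-C4 forms, two new carbon-carbon bonds. The step drawn here, read from left to right, is a 1,3-dipolar cycloaddition of an azomethine ylide to an alkene. The ylide `[CH2:5]=[NH+:3][CH2-:8]` is a three-atom chain: C5 is a methylene carbon double-bonded to N3, N3 bears one hydrogen and the formal positive charge, and C8 is a methylene carbon single-bonded to N3 with the formal negative charge. The alkene `[CH2:6]=[C:4](C)OCC` has C4 and C6 as its double-bond carbons: C4 carries the ethoxy oxygen and a methyl group, while C6 is a bare methylene end. Nothing drawn breaks outright: C5-N3 drops to a single bond, and C6-C4 drops to a single bond. The product `CCO[C@@:4]1(C)[CH2:6][CH2:5][NH:3][CH2:8]1` is a pyrrolidine, its five-membered ring closed by the two new bonds; N3 is now a neutral amine nitrogen with its hydrogen, and C4 is a stereocentre bearing the ethoxy oxygen and the methyl group. In this class two molecules meet at the saddle point; level, geometries and harmonic frequencies: B3LYP-D3(BJ)/def2-SVP; ideal gases, 298.15 K, 1 atm each; barriers count from the separated molecules. The path computed for this step runs through the exo saddle point. Endo and exo go by the alkene's methyl group here, and not by its ether group. To reach a free energy of activation the electronic barrier is corrected for zero-point energy, for thermal enthalpy and, through minus the temperature times its change, for entropy. A correction of +13.1 kcal/mol leads from this step's barrier of 6.8 kcal/mol in electronic energy to 19.9 kcal/mol in free energy. By itself the entropy term is +12.5 kcal/mol: two molecules that moved freely are one unit at the saddle point, and that motion is now vibration. In the 62 steps counted for this class the median correction is +14.4 kcal/mol, four in five from +13.5 kcal/mol to +15.2 kcal/mol; this step's correction lies under that range. The rule to carry over: electronic barrier plus 14.4 kcal/mol gives the barrier in free energy, within 0.9 kcal/mol for at least four in five counted steps. The rule's answer for this step is 21.2 kcal/mol, the calculated barrier 19.9 kcal/mol; they part by 1.3 kcal/mol: outside the margin.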